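`c1ccc(O[C@H:2]([CH2:4][CH:5]=[CH2:9])[CH:8]=[CH2:1])cc1>>c1ccc(O/[CH:2]=[CH:8]/[CH2:1][CH2:9][CH:5]=[CH2:4])cc1`

`c1cc([C@@H:2]([CH2:4][CH:5]=[CH2:9])[CH:8]=[CH2:1])co1>>c1cc(/[CH:2]=[CH:8]/[CH2:1][CH2:9][CH:5]=[CH2:4])co1`

The pair shown is made of two reactions of a single class: from left to right as drawn, a Cope rearrangement each time.

The phenoxy member and the 3-furyl member have the same chain of six carbon atoms, linked as C1, C8, C2, C4, C5, C9, and the same bond changes along it. On the left-hand side of each reaction stands a branched molecule: C2 carries one hydrogen, a vinyl group of C8 and C1, an allyl group of C4, C5 and C9, and the varied group. The right-hand side is an unbranched chain with a vinyl end made of C5 and C4. It has the new bond C9-C1, and C4-C2 is lost. C5-C4 rises to a double bond, and C2-C8 rises to a double bond as well. C9-C5 drops to a single bond, and C8-C1 drops to a single bond too. The one group that is changed stands on C2: in the phenoxy member it is a benzene ring bonded through an oxygen atom, and in the 3-furyl member a five-membered ring bonded to C2 through a ring carbon. On the left-hand side, the group therefore sits on an atom of the breaking bond C4-C2. On the right-hand side, it sits on the same atom, C2, at one end of the double bond C2-C8.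

Reactants and products keep their gas-phase structures, and the solvent model is applied to these in a single-point calculation; right-hand side less left-hand side, taken between the reactant and the product, each at its lowest located minimum: that is either member's reaction energy; the level B3LYP-D3(BJ)/def2-SVP and electronic energy are common to the four reaction energies; which member has the lower, that is the more negative, reaction energy is said only for differences above 1.0 kcal/mol.

Taken in the gas phase, the reaction energy is -2.4 kcal/mol in the phenoxy member's case and -6.3 kcal/mol in the 3-furyl member's; the difference comes to 3.9 kcal/mol, and the lower value belongs to the 3-furyl member.

In a conductor-like polarizable continuum model of toluene the reaction energy of the phenoxy member is -2.2 kcal/mol and that of the 3-furyl member -6.2 kcal/mol, so that the 3-furyl member lies 4.0 kcal/mol lower.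

On paper, the 3-furyl member's reaction forwards and the phenoxy member's backwards add up to an exchange, whose energy is the 3-furyl member's reaction energy less the phenoxy member's.

From the gas phase to the conductor-like model of toluene, +0.2 kcal/mol is the shift of the phenoxy member's reaction energy and +0.1 kcal/mol that of the 3-furyl member's; the difference between the two changes by 0.1 kcal/mol, from -3.9 kcal/mol to -4.0 kcal/mol.

The count for this class covers 218 pairs built from 172 reactions: a pair's difference changes by a median of 0.2 kcal/mol, against 0.1 kcal/mol for a reaction energy alone, both as sizes; in eight pairs out of ten the change is 0.4 kcal/mol or less; ranking is possible in the gas phase for 157 pairs: in the conductor-like model of toluene the ranking comes out the same in 153, opposite in none, too close to call in 4; this pair is part of that count.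

For one more pair from the class, take the difference in the conductor-like model of toluene to be its value in the gas phase: within 0.4 kcal/mol of that value eight times out of ten; the lower member stays the lower in 153 of 157 pairs that can be ranked; single reaction energies are shifted no more than differences in this class: 0.1 kcal/mol against 0.2 kcal/mol in the median; the accuracy of the continuum model is not what these counts test.

This pair's own difference changes by 0.1 kcal/mol between the two settings, within the rule's 0.4 kcal/mol; the ranking is the same both times: the 3-furyl member lies lower in the gas phase and in the conductor-like model of toluene.

How often such an estimate holds was counted on some computed cases of the class; for further cases it may hold less often.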